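What happens, bond by bond, when this nitrile sulfide meets this alkene, and where along the way does the barrier stand?

Let us begin at the reactant end of the path, with the two structures in front of us and the labels on the reacting atoms. The reaction as drawn is `C[C:9]#[N+:5][S-:3].CC[C:2](C=O)=[CH2:6]>>CC[C@:2]1(C=O)[S:3][N:5]=[C:9](C)[CH2:6]1`.

The step drawn here, read from left to right, is a 1,3-dipolar cycloaddition of a nitrile sulfide to an alkene.

Take the left partner, `C[C:9]#[N+:5][S-:3]`. A methyl group stands on C9, C9 is joined to N5 by a triple bond, and N5 is joined to S3 by a single bond. N5 carries a formal positive charge and S3 a formal negative charge. C9 and S3 are the two ends of this carbon-nitrogen-sulfur unit.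

Now the right partner, `CC[C:2](C=O)=[CH2:6]`. C2 and C6 share a double bond. C6 is a methylene end with two hydrogens, and C2 bears an ethyl group and a formyl group. C2 and C6 are the two ends of the double bond.

The product, `CC[C@:2]1(C=O)[S:3][N:5]=[C:9](C)[CH2:6]1`, is drawn with a five-membered ring and no formal charges. Walk around that ring: S3 is bonded to C2 and N5, N5 to C9, C9 to C6, and C6 back to C2. The ethyl and formyl groups stay on C2, and the methyl group stays on C9.

So the drawings tell us which bonds are involved. Two bonds form, C9-C6 and S3-C2: the methylene end meets carbon, and the carbon with the ethyl and formyl groups meets sulfur. C6-C2 drops to a single bond. C9-N5 is a triple bond in the left partner and a double bond in the product.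

That leaves some open questions. Where on the path does the transition state lie, and how high is it? And do C9-C6 and S3-C2 change together or one after the other?

Two conventions are needed to answer them. By bond order is meant the Wiberg bond order in the IAO basis. Energies are given in electronic energy at B3LYP-D3(BJ)/def2-SVP in the gas phase, unless something else is named, and a barrier is counted from the complex of the two partners.

Now to the top of the climb. The transition state lies at 25% of the stretch of the path in which the bonds change. Judged by how far the bond changes have come, the transition state is early. The things to look at in the molecule here are the two contacts between the partners, C9 to C6 and S3 to C2, each with its distance and its bond order. At 25% of the stretch of the path in which the bonds change the electronic energy at B3LYP-D3(BJ)/def2-SVP in the gas phase is 9.2 kcal/mol above the complex of the two partners, with C9-C6 at 2.21 Å (bond order 0.28), S3-C2 at 2.89 Å (0.16).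

The step has a 9.2 kcal/mol barrier in electronic energy above the complex of the two partners at B3LYP-D3(BJ)/def2-SVP in the gas phase. Beside it stands a 13.3 kcal/mol barrier in electronic energy above the complex of the two partners at ωB97M-V/def2-TZVP//B3LYP-D3(BJ)/def2-SVP in the gas phase.

How many stages does the path have? The path runs in one stage.

Next comes the question about the two forming bonds. Along the path S3-C2 lags behind C9-C6. C9-C6 reaches half of its change at 36% of the stretch of the path in which the bonds change, and S3-C2 reaches half of its change at 53% of that stretch.

Past the saddle point, read the same two contacts and the energy once more.

At 74% of the stretch of the path in which the bonds change the electronic energy at B3LYP-D3(BJ)/def2-SVP in the gas phase is 15.8 kcal/mol below the complex of the two partners, with C9-C6 at 1.55 Å (bond order 0.94), S3-C2 at 2.42 Å (0.62).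

The point at 74% of that stretch is not the path's end: its energy stands 18.8 kcal/mol above the minimum at the product end of the path. The step as a whole has a reaction energy of -34.6 kcal/mol in electronic energy between the minima at the two ends of the path at B3LYP-D3(BJ)/def2-SVP in the gas phase. This step's reaction energy is better taken from ωB97M-V/def2-TZVP, which on the same geometries gives -43.3 kcal/mol.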